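How high is the climb in `CCC(C)(C)[C:3]#[CH:1].Cl[B:8](Cl)[Cl:5]>>CCC(C)(C)/[C:3](=[CH:1]/[B:8](Cl)Cl)[Cl:5]`, and what does its transition state look like?

Seeing only these structures, the forecaster thought that boron would reach toward C1 and that the chlorine would stay largely held to boron. The step drawn here, read from left to right, is a haloboration of an alkyne, boron and the halogen adding to one side over four centres. Partner A is `[CH:1]#[C:3]C(C)(C)CC`, which bears C1 and C3, and partner B is `Cl[B:8](Cl)[Cl:5]`, which bears Cl5 and B8.

Read the drawing slowly. C1 is the terminal carbon of the triple bond and carries the hydrogen. C3 is its neighbour and carries a quaternary carbon with two methyl groups and an ethyl group. B8 carries three chlorines, and Cl5 is the one that moves. In the product B8 stands on C1 and Cl5 stands on C3, with two chlorines left on boron. So C1-B8 forms, C3-Cl5 forms and B8-Cl5 breaks, and the carbons C1 and C3 are joined by a double bond in the product.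

The forecaster expected B8-Cl5 to be only moderately stretched at the transition state, because the chlorine would just be starting to bridge toward C3. The forecaster expected the C3-Cl5 distance to stay long, since the ring geometry should force the chlorine to approach at an angle. The forecaster reasoned that this strongly exothermic addition should have an early transition state, closer to the complex of the two partners than to the product. It reasoned that the strong Lewis acid and the pi donor should decide the height of the barrier above that complex.

Now to the calculation, one item at a time. It locates a saddle point with a single imaginary frequency of 191i cm-1. What moves in that mode? Of the stretching of the three forming and breaking bonds in the imaginary mode, C3-Cl5 makes up 83%.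

Take the bond that breaks. The path opens with a B8-Cl5 distance of 1.75 Å at the reactant end of the path and reaches a B8-Cl5 distance of 1.96 Å at the transition state. The forecast of 2.02 Å for B8-Cl5 came out 0.06 Å too long, which counts as a hit.

Turn to the new bond from the chlorine to carbon. The path ends with a C3-Cl5 distance of 1.75 Å at the product end of the path and passes through a C3-Cl5 distance of 2.51 Å at the transition state. The forecast of 2.45 Å for C3-Cl5 came out 0.06 Å too short, which counts as a hit.

The remaining new bond shows a C1-B8 distance of 1.65 Å, and a C1-B8 distance of 1.54 Å at the product end of the path closes the path.

The charges are IAO charges and the bond orders are of Wiberg's kind, in the IAO basis, at B3LYP-D3(BJ)/def2-SVP. With those measures, the saddle point has C1-B8 with a bond order of 0.75 at the transition state, C3-Cl5 with a bond order of 0.22 and B8-Cl5 with a bond order of 0.78. The link between the two alkyne carbons shows C1-C3 with a bond order of 2.10. Counted as progress, C1-B8 has made 69% of its change in bond order, C3-Cl5 has made 21% of its change in bond order and B8-Cl5 has made 36% of its change in bond order. The three forming and breaking bonds have made 42% of their change in bond order on average. On where this puts the saddle point along the path, the blind forecast that the transition state would be early does not hold: this is a central transition state.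

Charge moves between the partners as well: partner A has given up 0.40 e of charge at the transition state, and partner B has taken up 0.40 e of charge at the transition state. The chlorine that travels goes from Cl5 with a charge of -0.04 e at the reactant end of the path to Cl5 with a charge of -0.20 e at the transition state. The carbon receiving it goes from C3 with a charge of -0.02 e at the reactant end of the path to C3 with a charge of 0.23 e at the transition state. Between the partners' frontier orbitals, the gap from the HOMO of partner B to the LUMO of partner A at B3LYP-D3(BJ)/def2-SVP, 9.9 eV, is larger than the gap from the HOMO of partner A to the LUMO of partner B at B3LYP-D3(BJ)/def2-SVP, 5.8 eV.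

The energies come now, and their convention with them. Barriers are counted from the complex of the two partners; unless something else is named they are given in electronic energy, in the gas phase, at ωB97M-V/def2-TZVP//B3LYP-D3(BJ)/def2-SVP. For the cost of reshaping each partner, the electronic distortion energy of partner A at B3LYP-D3(BJ)/def2-SVP in the gas phase, 20.4 kcal/mol, is smaller than that of partner B, 31.8 kcal/mol. On the other side of the ledger stands an electronic interaction energy of -48.4 kcal/mol between the two distorted partners at the transition state at B3LYP-D3(BJ)/def2-SVP in the gas phase. Across the whole step the calculation gives a -14.6 kcal/mol reaction energy in electronic energy between the minima at the two ends of the path at ωB97M-V/def2-TZVP//B3LYP-D3(BJ)/def2-SVP in the gas phase.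

That leaves the barrier itself. With the saddle point and the minima on both sides kept as optimised at B3LYP-D3(BJ)/def2-SVP, the barrier in electronic energy above the complex of the two partners in the gas phase comes to 11.2 kcal/mol at B3LYP-D3(BJ)/def2-SVP, 10.5 kcal/mol at B3LYP/6-31G(d), 11.8 kcal/mol at M06-2X/6-31G(d), 13.1 kcal/mol at ωB97X-D/6-311+G(d,p) and 13.3 kcal/mol at ωB97M-V/def2-TZVP. The blind forecast of 14.0 kcal/mol for the barrier in electronic energy above the complex of the two partners at ωB97M-V/def2-TZVP//B3LYP-D3(BJ)/def2-SVP in the gas phase came out 0.7 kcal/mol too high, which counts as a hit.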